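The bonds to look for in `CN1C[CH2:5][C:8]1(C)[C-:1]=[NH2+:2]>>CN1C[CH2:5][C:1]([NH2:2])=[C:8]1C` are C5-C1, which has to be made, and C5-C8, which has to be broken. The steps of one class all share one pattern of changing bonds between the same elements; in this step a carbon-carbon bond forms, a carbon-carbon bond breaks, a carbon-carbon single bond becomes a double bond and a carbon-nitrogen double bond becomes a single bond; the members are steps that start from one molecule, taken from a public data set and computed anew. Of a structure only the changing bonds, and which of them have an atom in common, decide on membership; 9 non-hydrogen atoms is the largest member's size. The reactant is a four-membered ring of one nitrogen and three carbons, and a methyl group sits on the ring nitrogen. The ring carbon C8 is bonded to that nitrogen, to the methylene C5, to a second methyl group and to C1, a carbon outside the ring. As drawn, C1 bears a formal negative charge and no hydrogen, and its two neighbours are C8 and, by a double bond, N2. N2 bears two hydrogens and a formal positive charge. The methylene C5 is the carbon that changes partner, from C8 to C1. C1-N2 drops to a single bond, and C8-C1 rises to a double bond. At the saddle point, C5, C8 and C1 make up a three-membered ring, and N2 lies outside it. The product, `C[C:8]1=[C:1]([NH2:2])[CH2:5]CN1C`, has a five-membered ring with C1 in it and a ring double bond; C1 now bears the amino group of N2, C8 bears the ring nitrogen and a methyl group, and neither formal charge remains. B3LYP-D3(BJ)/def2-SVP, gas phase, for energies, geometries and harmonic frequencies alike; in this class one molecule passes through the saddle point, and both barriers count from the minimum at the reactant end of the path. Vibrations keep half a quantum each even at absolute zero: the zero-point energy; its change on the way to the saddle point goes into the barrier. The electronic barrier of this step, 29.5 kcal/mol, becomes 27.8 kcal/mol with zero-point energy: the correction amounts to -1.7 kcal/mol. 114 of this class's steps give a median correction of -1.7 kcal/mol; their middle four fifths span -2.2 kcal/mol to -1.3 kcal/mol; the step told here lies inside that range. Taking 1.7 kcal/mol off the electronic barrier of each of these steps gave the one with zero-point energy to within 0.5 kcal/mol in at least four cases in five: the margin to keep. Here: 29.5 kcal/mol less 1.7 kcal/mol leaves 27.8 kcal/mol, against 27.8 kcal/mol computed: 0.0 kcal/mol apart, inside the margin.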